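`Fc1ccc([N:7]=[N+:9]=[N-:4])cc1.C/[CH:8]=[CH:5]/CC#N`

Two bonds have to be made, N7-C5 and N4-C8. Take neither on trust: read the atoms off the drawn reaction, `Fc1ccc([N:7]=[N+:9]=[N-:4])cc1.C/[CH:8]=[CH:5]/CC#N>>C[C@H:8]1[N:4]=[N:9][N:7](c2ccc(F)cc2)[C@@H:5]1CC#N`. As drawn, from left to right, this step is a 1,3-dipolar cycloaddition of an azide to an alkene.

Check the labels one at a time. N7 is the azide nitrogen that carries the fluorophenyl ring, N9 is the central nitrogen with the formal plus charge, and N4 is the terminal nitrogen with the formal minus charge. C5 carries the cyanomethyl chain and C8 carries the methyl group, and the alkene is drawn trans. Check the pairing too: C5 pairs with N7, and C8 pairs with N4. The product has a five-membered ring made of C5, C8, N4, N9 and N7, and its drawing shows no formal charges. C5-C8 drops to a single bond. N7-N9 drops to a single bond as well. In the product N7 carries three neighbours: N9, C5 and the fluorophenyl ring. The cyano group and the fluorine stand outside that ring, and the drawing leaves them as they were.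

All of that is drawing; what the atoms do along the path takes a calculation. Terms come first: here the level is B3LYP-D3(BJ)/def2-SVP in the gas phase, energies are told in electronic energy and a barrier is measured from the complex of the two partners, save where something else is named. Bond orders are Wiberg bond orders in the IAO basis and charges are IAO charges.

Take N7-C5 and N4-C8 on the way up. How far apart are these atoms there, and at what energy? At 25% of the stretch of the path in which the bonds change, the electronic energy at B3LYP-D3(BJ)/def2-SVP in the gas phase is 18.2 kcal/mol above the complex of the two partners, with N7-C5 at 2.35 Å (bond order 0.15), N4-C8 at 2.30 Å (0.18).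

How high is the saddle point that this pair of bonds has to cross? The calculation finds a barrier of 21.3 kcal/mol at B3LYP-D3(BJ)/def2-SVP in the gas phase, in electronic energy, above the complex of the two partners. Beside it stands a barrier of 26.1 kcal/mol at ωB97M-V/def2-TZVP//B3LYP-D3(BJ)/def2-SVP in the gas phase, in electronic energy, above the complex of the two partners.

Where on the path does that saddle point lie? 44% of the stretch of the path in which the bonds change lies before the transition state. And how far have N7-C5 and N4-C8 come there? At the transition state the two forming bonds stand, on average, at 36% of their change in bond order; under 40% counts as early and over 60% as late, so it is early; the per cent of the stretch measures something else, the place on the way. The path runs in one stage.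

How close are N7 and C5, and N4 and C8, beyond the saddle point? At 96% of the stretch of the path in which the bonds change, the electronic energy at B3LYP-D3(BJ)/def2-SVP in the gas phase is 8.0 kcal/mol below the complex of the two partners, with N7-C5 at 1.63 Å (bond order 0.87), N4-C8 at 1.55 Å (0.93). The path goes on beyond the point at 96% of that stretch: the energy there is still 10.7 kcal/mol above the minimum at the product end of the path. The step carries a -18.7 kcal/mol reaction energy at B3LYP-D3(BJ)/def2-SVP in the gas phase, in electronic energy, between the minima at the two ends of the path.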